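Look at this reaction with me, class: `N#Cc1c([S@:6]([CH2:8][CH:9]=[CH2:3])=[O:1])c(-c2ccccc2)c[nH]c1=O>>N#Cc1c(=O)[nH]cc(-c2ccccc2)c1[S:6][O:1][CH2:3][CH:9]=[CH2:8]`.

What comes to mind at the very start? The forecaster pictured a single cyclic transition state with O1 reaching for C3. The reaction is a [2,3]-sigmatropic shift of an allyl sulfoxide.

Now read the drawing yourself. In the reactant, S6 carries O1 and the allyl chain through C8, and the double bond lies between C9 and C3. In the product, O1 stands between S6 and C3, and the double bond lies between C9 and C8. So C3-O1 forms and C8-S6 breaks. S6-O1 becomes single, C9-C8 turns into a double bond, and C3-C9 falls to a single bond. The six-membered ring in both structures bears a cyano group, a phenyl group and a ring carbonyl.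

How high should the barrier be? The forecaster judged the ring to be electron-poor. It reasoned that such a ring should stabilise the developing sulfenate and should slightly weaken the carbon-sulfur bond. That should put the barrier somewhat below that of a simple phenyl sulfoxide. The polar sulfoxide would lose some stabilisation in the gas phase, and that should lower the barrier slightly.

And the bonds at the transition state? The forecaster reasoned that the step should be uphill, so the transition state should be fairly late. It expected a long C8-S6 distance that would reflect the large radius of sulfur. It expected C3-O1 to be long as well, though well developed.

Turn now to the calculation. The zero is the reactant-side minimum, with gas-phase electronic energy. Structures and energies stem from OrbMol v2, a neural network potential.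

How high is the climb, then? The calculation yields a 19.7 kcal/mol barrier. The blind forecast of 17.5 kcal/mol for the barrier lay 2.2 kcal/mol too low. The two minima are separated by a -6.8 kcal/mol reaction energy between the two end minima. At this level the step is downhill, so the forecaster's guess of an uphill step did not hold. The barrier belongs to one initial conformer.

Next, look at the bonds, and here you need one definition. Wiberg bond orders come from GFN2-xTB. What do the three bonds between the reacting centres show? The saddle point carries S6-O1 with a bond order of 1.66 at the saddle, C9-C8 with a bond order of 1.47 and C3-C9 with a bond order of 1.48.

What of the bond that breaks? The optimised saddle point has C8-S6 with a bond order of 0.38. For its length, the reactant gives C8-S6 of length 1.84 Å at the start of the path, and the saddle point gives a C8-S6 length of 2.38 Å in the transition structure. The forecast of 2.42 Å for C8-S6 turned out 0.04 Å too long.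

And the bond that forms? Here the saddle point has C3-O1 with a bond order of 0.29. The product gives a C3-O1 separation of 1.45 Å in the path's last minimum, and the saddle point gives C3-O1 of length 2.07 Å at the saddle point. The guess of 2.10 Å for C3-O1 was 0.03 Å too long. The potential approximates ωB97M-V/def2-TZVPD. To match DFT on similar steps, the energy of the saddle point was lowered by three tenths of a kcal/mol. The sign of the gas-phase reaction energy is no guide to solution, where an allylic sulfoxide is as a rule favoured over its sulfenate, though less so with an electron-poor ring on sulfur.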